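Both reactions run on one frame: `O=[S@@:6](c1ccccc1Cl)[O:3][CH2:5][C:4](Cl)=[CH2:1]>>O=[S:6](c1ccccc1Cl)([CH2:1][C:4](Cl)=[CH2:5])=[O:3]` for the 2-chlorophenyl member and `COC(=O)C[S@:6](=O)[O:3][CH2:5][C:4](Cl)=[CH2:1]>>COC(=O)C[S:6](=O)([CH2:1][C:4](Cl)=[CH2:5])=[O:3]` for the (methoxycarbonyl)methyl member. In each reactant, S6 carries a doubly bonded oxygen, an outer group and O3. O3 leads to the methylene carbon C5, C5 leads to C4, which bears the chlorine, and C4 is joined by a double bond to the terminal methylene carbon C1. Each product is a sulfone in which S6 is bound to C1. In the same step C1-S6 forms and C5-O3 breaks, while C1-C4 drops to a single bond, C4-C5 rises to a double bond and O3-S6 rises to a double bond. At the transition state the reacting atoms C1, C4, C5, O3 and S6 form a ring of five atoms. All of this is common to the pair.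

The one change is the outer group on S6. In one member it is 2-chlorophenyl, a benzene ring with a chlorine next to the carbon joined to S6; in the other it is (methoxycarbonyl)methyl, a methylene carbon carrying the ester group. Either way the group sits directly on S6, an atom that gains a bond. What does this exchange do to the barrier? At the transition state, how far has each of the two bonds come, what charge sits on S6, and where does each step end?

The setting, unless another is named: electronic energy, ωB97M-V/def2-TZVP//B3LYP-D3(BJ)/def2-SVP, the gas phase, with a barrier measured from the reactant at its lowest located minimum. With the group on S6 exchanged, from the 2-chlorophenyl member to the (methoxycarbonyl)methyl member the barrier in electronic energy above the reactant at its lowest located minimum at ωB97M-V/def2-TZVP//B3LYP-D3(BJ)/def2-SVP in the gas phase goes down by 3.4 kcal/mol, from 40.3 kcal/mol to 36.9 kcal/mol.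

By bond order is meant the Wiberg bond order in the IAO basis, by charge the IAO charge, at B3LYP-D3(BJ)/def2-SVP. The group stands on S6. The bond to ask about next is C1-S6, set against C5-O3 in each member. At the transition state of the 2-chlorophenyl member, C1-S6 is less advanced than C5-O3, and at the transition state of the (methoxycarbonyl)methyl member, C5-O3 is further along than C1-S6. Along the path, the transition state is central in both members. How evenly do the bonds change? The optimised saddle points show a synchronicity of 0.68 at the transition state of the 2-chlorophenyl member and a synchronicity of 0.63 at the transition state of the (methoxycarbonyl)methyl member. The two members are about the same in the mean share of their change in bond order that the two forming and breaking bonds have made, the charge on C1, the charge on C5 and the charge on O3, all at the transition state. On S6 itself, the atom that bears the group, the charge on S6 at the transition state of the 2-chlorophenyl member, 1.47 e, is more positive than that at the transition state of the (methoxycarbonyl)methyl member, 1.44 e.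

Where does each step end? For the whole step, the reaction energy in electronic energy between the reactant and the product, each at its lowest located minimum at ωB97M-V/def2-TZVP//B3LYP-D3(BJ)/def2-SVP in the gas phase for the (methoxycarbonyl)methyl member, -8.8 kcal/mol, is lower than that for the 2-chlorophenyl member, -7.0 kcal/mol. From the geometry optimisations alone, the barrier in electronic energy above the reactant at its lowest located minimum at B3LYP-D3(BJ)/def2-SVP in the gas phase for the 2-chlorophenyl member, 40.0 kcal/mol, is higher than that for the (methoxycarbonyl)methyl member, 36.4 kcal/mol.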